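Which bonds are made and which change in `C[N-:6][N+:7]#[C:4]c1ccc(F)cc1.Cl[C:3]#[CH:9]>>C[n:6]1[n:7][c:4](-c2ccc(F)cc2)[cH:9][c:3]1Cl`, and what barrier does the calculation give for this step? The step drawn here, read from left to right, is a 1,3-dipolar cycloaddition of a nitrile imine to an alkyne.

Two bonds have to be made: C4-C9 and N6-C3. Two triple bonds as drawn become double bonds, read from the Kekulé drawing of the product: C4-N7 and C9-C3. N6 and N7 are bonded to each other on both sides of the arrow, and that drawing has a single line between them on each side. Every atom of the two reactants stands in the product.

The nitrile imine holds the chain C4, N7, N6. C4 carries a para-fluorophenyl ring and is triply bonded to N7, which has a formal positive charge. N7 is singly bonded to N6, which has a formal negative charge and carries a methyl group. The alkyne is chloroacetylene, with two carbons joined by a triple bond: C3 carries the chlorine atom and C9 carries the hydrogen atom. The new bonds pair the carbon with the aryl ring, C4, with the carbon with the hydrogen atom, C9, and the nitrogen with the methyl group, N6, with the carbon with the chlorine atom, C3.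

The product is a neutral five-membered ring of N6, N7, C4, C9 and C3. In this ring N6 bears the methyl group, C3 the chlorine atom, C4 the fluorophenyl ring and C9 a hydrogen atom.

Geometries from B3LYP-D3(BJ)/def2-SVP; on them electronic energies in the gas phase, barriers from the separated molecules. 3.6 kcal/mol at B3LYP-D3(BJ)/def2-SVP, 7.0 kcal/mol at ωB97M-V/def2-TZVP: this step's barrier moves by +3.4 kcal/mol between the two. Eight of ten of the 103 steps of its class computed alike show a move between +2.6 kcal/mol and +4.8 kcal/mol, with a median of +3.5 kcal/mol: this step lies inside that span. For a next step of this class computed alike: add the class's median to the barrier at B3LYP-D3(BJ)/def2-SVP and allow for 1.3 kcal/mol: in eight of ten or more of these steps the sum lay that near the barrier at ωB97M-V/def2-TZVP. For this step the sum is 7.1 kcal/mol and the barrier at ωB97M-V/def2-TZVP 7.0 kcal/mol: 0.1 kcal/mol apart, within the allowance; with nothing added the two barriers lie 3.4 kcal/mol apart; this step is one of the 103 steps counted.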